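Which bonds have to be made and broken in `C/[CH:9]=[CH:6]/CCC/[CH:2]=[C:7](\C(F)(F)F)[CH:3]=[CH2:4]>>C[C@H:9]1[CH2:4][CH:3]=[C:7](C(F)(F)F)[C@H:2]2CCC[C@@H:6]21`? Two bonds form, C4-C9 and C2-C6, and no atom parts from its neighbour. What gives way is bond order: C9-C6 drops to a single bond, C4-C3 drops to a single bond, and C7-C2 drops to a single bond, while C3-C7 rises to a double bond.

Where do these atoms stand in the reactant `[CH2:4]=[CH:3]/[C:7](=[CH:2]/CCC/[CH:6]=[CH:9]/C)C(F)(F)F`? C7-C2 and C4-C3 are the two double bonds of a diene, joined by the single bond C3-C7. A trifluoromethyl group stands on C7, inside the diene. C9-C6 is the double bond of an alkene, and a methyl group stands on C9. Three methylene groups link C6 to C2.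

How do the two new bonds come about in one molecule? The diene and the alkene belong to the same chain, so this is an intramolecular Diels-Alder reaction. C2, the diene end that bears the link, bonds to C6, the alkene end that bears it. C4, the methylene end of the diene, bonds to C9, the alkene end that bears the methyl group.

What stands at the end of the path? The product `C[C@H:9]1[CH2:4][CH:3]=[C:7](C(F)(F)F)[C@H:2]2CCC[C@@H:6]21` carries a six-membered ring fused to a five-membered ring. The two rings share C2-C6, one of the new bonds. The sole double bond in the product is C3-C7, with the trifluoromethyl group on C7. C2, C6 and C9 are stereocentres as drawn. The transition state between reactant and product has the trans shape.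

How high is the barrier to this ring closure?

Each number in a solvent rests on single points at the gas-phase geometries, in electronic energy at B3LYP-D3(BJ)/def2-SVP, and is set against the gas phase; the barrier is counted from the minimum at the reactant end of the path; up to 0.5 kcal/mol counts as about the same. For this closure the calculation gives a barrier of 19.8 kcal/mol in the gas phase. In the conductor-like model acetonitrile lowers the barrier by 0.2 kcal/mol and toluene lowers it by 0.1 kcal/mol: both count as about the same as in the gas phase. In SMD acetonitrile lowers the barrier by 0.3 kcal/mol and toluene lowers it by 0.1 kcal/mol: both count as about the same as in the gas phase. For each solvent the two continuum models, the conductor-like one and SMD, give barriers within 0.5 kcal/mol of each other.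

The charges are IAO charges. The labelled atoms are the six carbons C2, C3, C4, C6, C7 and C9 of the drawn chain, where C4-C9 forms, C2-C6 forms, C3-C7 rises to a double bond, C4-C3 drops to a single bond, C7-C2 drops to a single bond and C9-C6 drops to a single bond. The labelled atoms bear about as much charge, whatever its sign, at the transition state as at the reactant end of the path. Take 100 steps computed alike whose labelled atoms bear about as much charge, signs aside, at the transition state: acetonitrile in the conductor-like model lowers the barrier in 46 of them, leaves it about the same in 36 and raises it in 18; this step is among the 36 with about the same barrier; in SMD acetonitrile leaves this step's barrier about the same.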